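`COC(=O)[N-:2][N+:6](C)=[CH2:3].O=C[CH:1]=[CH2:7]>>COC(=O)[N:2]1[N:6](C)[CH2:3][C@H:1](C=O)[CH2:7]1`

`COC(=O)[N-:2][N+:6](C)=[CH2:3].C[CH:1]=[CH2:7]>>COC(=O)[N:2]1[N:6](C)[CH2:3][C@@H:1](C)[CH2:7]1`

One class holds both reactions shown: taken from left to right as drawn, either one is a 1,3-dipolar cycloaddition of an azomethine imine to an alkene.

A single group separates the formyl member from the methyl member: the formyl group on C1 of the alkene in the one is a methyl group in the other. On the left-hand side of each reaction stand two molecules. One, the same in both, is the azomethine imine: N2 bears the negative charge and a methoxycarbonyl group, N6 bears the positive charge and a methyl group, and C3 is a methylene end on N6. The other is the alkene, with C7 as its methylene end. On the right-hand side of each stands one molecule, a five-membered ring of N2, N6, C3, C1 and C7, and both charges are gone. Two bonds are new there: C3-C1 and N2-C7. The double bonds C3-N6 and C1-C7 of the left-hand side are gone, as each drops to a single bond. The changed group sits directly on one of the atoms whose bonds change. On the left-hand side it is on the alkene carbon C1; on the right-hand side it is on the ring carbon C1, between C3 and C7.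

Either member's reaction energy is a difference between the separate, relaxed molecules of the two sides: right-hand side less left-hand side; the same structures, those optimised at B3LYP-D3(BJ)/def2-SVP, are used at both levels; lower means further towards the negative; at 1.0 kcal/mol or less apart, two reaction energies are too close to call; the four reaction energies are electronic energies, computed for the gas phase. At B3LYP-D3(BJ)/def2-SVP, -47.2 kcal/mol is computed as the reaction energy of the formyl member, -49.7 kcal/mol as that of the methyl member; the two differ by 2.5 kcal/mol, with the methyl member the lower. The formyl member's reaction energy at ωB97M-V/def2-TZVP amounts to -49.5 kcal/mol, the methyl member's to -51.6 kcal/mol; the methyl member's reaction energy is the lower of the two, by 2.1 kcal/mol. On paper, the methyl member's reaction forwards and the formyl member's backwards add up to an exchange, whose energy is the methyl member's reaction energy less the formyl member's. Putting ωB97M-V/def2-TZVP in place of B3LYP-D3(BJ)/def2-SVP shifts the formyl member's reaction energy by -2.3 kcal/mol and the methyl member's by -1.9 kcal/mol; that takes the difference from -2.5 kcal/mol to -2.1 kcal/mol: a change of 0.4 kcal/mol. For this class the count runs over 288 pairs, which draw on 303 reactions: one reaction energy shifts by 2.0 kcal/mol and a pair's difference by 0.5 kcal/mol (median sizes); in eight pairs out of ten the difference changes by 1.0 kcal/mol at most; 200 pairs can be ranked at B3LYP-D3(BJ)/def2-SVP, and at ωB97M-V/def2-TZVP the ranking is unchanged in 180, reversed in none and lost, as too close, in 20; the pairs counted for the class include this pair. For one more pair from the class, the difference at ωB97M-V/def2-TZVP can be put equal to the one at B3LYP-D3(BJ)/def2-SVP, a rule that is off by 1.0 kcal/mol or less eight times out of ten; of the 200 ranked pairs the ranking survives in 180; single reaction energies are shifted at least twice as much, 2.0 kcal/mol against 0.5 kcal/mol in the median; the 1.0 kcal/mol reflects how the differences scatter, not how accurate either level is. This pair: a change of 0.4 kcal/mol in the difference, within the 1.0 kcal/mol that covers eight pairs in ten; at B3LYP-D3(BJ)/def2-SVP as at ωB97M-V/def2-TZVP, the lower reaction energy belongs to the methyl member.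

How often such an estimate holds was counted on some computed cases of the class; for further cases it may hold less often.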